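The reaction as drawn is `S(C(=O)c1ccccc1)[C@]12C[CH2:6][C@H](O)[C@H]1C(NC2=O)=O.[N:3]1([O:8])C(c2c(cccc2)C1=O)=O>>C1(=O)NC(=O)[C@@H]2[C@@H](O)[CH:6]C[C@@]21SC(c1ccccc1)=O.C1(c2c(cccc2)C([N:3]1[OH:8])=O)=O`. The substrate is built from two fused five-membered rings, a carbocycle and an imide.

C6 is a methylene of the carbocycle and bears H6. One neighbour of C6 is the ring carbon that carries the hydroxyl group. The other neighbour is a methylene joined to the ring carbon that holds the sulfur-linked benzoyl group. In the phthalimide oxyl, O8 is bonded to N3, and N3 is bonded to two carbonyl groups.

What has to change between the two sides? C6-H6 breaks and H6-O8 forms. On the product side, O8 carries the former H6 and C6 is a carbon radical with one hydrogen. The drawing shows a hydrogen atom transfer to the phthalimide N-oxyl radical.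

How far is H6 from C6 in the transition structure, and how far from O8? H6 stands between the two atoms, with H6-O8 measuring 1.14 Å and C6-H6 at 1.40 Å in the transition state. To set these beside the two sides of the step, the calculation gives C6-H6 measuring 1.09 Å at the start of the path and H6-O8 at 0.99 Å at the path's end.

What of the bond that joins O8 to the ring, drawn single on both sides? Across the three structures the calculation finds N3-O8 of length 1.25 Å at the reactant end, N3-O8 at 1.33 Å in the transition state and N3-O8 at 1.36 Å in the path's last minimum.

Now to the energies: counting starts at the complex of the two partners, in gas-phase free energy (Grimme's treatment of low modes, 1 atm and 298 K). Both geometries and energies were taken from the neural network potential OrbMol v2. The potential was trained to match ωB97M-V with def2-TZVPD. A small network taught on like steps at the potential's target DFT level adjusted the electronic energies and left the geometries unchanged.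

How high is the barrier to moving H6 onto O8? The computation gives a barrier that comes to 25.8 kcal/mol. One conformer and arrangement of the partners was followed, and a lower one is not ruled out.

And where do the two products stand? The step comes with a 12.2 kcal/mol reaction energy between the minima at either end, with the products together as one complex. Not drawn is a hydrogen bond at the end, from the former H6 to a hydroxyl oxygen. The thermal terms stem from the uncorrected potential.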